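Ammonia borane, `[BH3-:6][NH3+:9]`, carries hydrogens on both boron and nitrogen, and it meets one of two imines, `[CH:2](=[N:1]\c1ccccc1)/c1ccco1` or `[CH:2](=[N:1]\c1ccccc1)/C1CC1`. Both imines have a phenyl group on N1 and a hydrogen on C2. They differ in the remaining group on C2, the imine carbon: a 2-furyl ring in one member and a cyclopropyl ring in the other. The varied group thus sits directly on an atom that gains a bond. In this step H6 passes from B6 to C2, and H9 passes from N9 to N1.

From the structures alone, a forecaster would weigh what each ring does for hydride delivery to C2. The forecaster mistakenly reasoned that the 2-furyl ring, in fact a pi donor towards the imine carbon, would accept electron density through its pi system and would help the partly formed bond at C2. The forecaster argued that the cyclopropyl group would raise the electron density at C2 and would make hydride delivery less favourable. The forecaster concluded that the 2-furyl member would have the lower barrier, and it guessed a size for the gap.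

Energies are given in electronic energy at ωB97M-V/def2-TZVP//B3LYP-D3(BJ)/def2-SVP in the gas phase, unless something else is named, and a barrier is counted from the separated molecules. The blind forecast that the 2-furyl member would have the lower barrier does not hold: the barrier in electronic energy above the separated molecules at ωB97M-V/def2-TZVP//B3LYP-D3(BJ)/def2-SVP in the gas phase for the cyclopropyl member, 11.2 kcal/mol, is lower than that for the 2-furyl member, 12.7 kcal/mol. Now the size of the gap. The blind forecast of 2.5 kcal/mol for the gap by which the 2-furyl member would lie below the other, both barriers taken in electronic energy above the separated molecules at ωB97M-V/def2-TZVP//B3LYP-D3(BJ)/def2-SVP in the gas phase, came out 4.0 kcal/mol too large. The barrier in electronic energy above the separated molecules at ωB97M-V/def2-TZVP//B3LYP-D3(BJ)/def2-SVP in the gas phase of the 2-furyl member lies 1.5 kcal/mol above that of the cyclopropyl member.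

The transition states come next, one bond at a time. Bond orders are Wiberg bond orders in the IAO basis, at B3LYP-D3(BJ)/def2-SVP. H6-C2 is the new bond on the carbon that carries the varied group, and B6-H6 breaks to supply its hydrogen. At the transition state of the 2-furyl member, B6-H6 and H6-C2 are about equally far along, and at the transition state of the cyclopropyl member, B6-H6 and H6-C2 are about equally far along.

H9 starts on N9 and ends on N1. The bonds to ask about now are H9-N1, which forms, and H9-N9, which breaks. H9-N1 and H9-N9 are about equally far along at the transition state of the 2-furyl member, and H9-N1 and H9-N9 are about equally far along at the transition state of the cyclopropyl member.

In the 2-furyl member, the bonds of the two hydrogens can also be set against each other. H9-N1 and H6-C2 are about equally far along at the transition state of the 2-furyl member, and at the transition state of the 2-furyl member, H9-N9 and H6-C2 are about equally far along. Between the members, the two members are about the same in the mean share of their change in bond order that the four forming and breaking bonds have made, the share of its change in bond order that H9-N1 has made, the share of its change in bond order that H6-C2 has made, the share of its change in bond order that H9-N9 has made, the share of its change in bond order that B6-H6 has made and the synchronicity, all at the transition state.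

Both steps end in `BN` and the reduced amine, `c1ccc(NCc2ccco2)cc1` or `c1ccc(NCC2CC2)cc1`. For these two end points, the reaction energy in electronic energy between the separate, relaxed molecules of the two sides at ωB97M-V/def2-TZVP//B3LYP-D3(BJ)/def2-SVP in the gas phase for the cyclopropyl member, -29.0 kcal/mol, and that for the 2-furyl member, -28.7 kcal/mol, are about the same. Last comes the pair of barriers from the geometry optimisations: the barrier in electronic energy above the separated molecules at B3LYP-D3(BJ)/def2-SVP in the gas phase for the 2-furyl member, 5.8 kcal/mol, is higher than that for the cyclopropyl member, 3.5 kcal/mol.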